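Look at the structures before anything else, and start with the atoms that carry something. Here is the cyclopropyl member: `CO[c:4]1o[cH:6][cH:2][cH:8]1.C/[N:3]=[CH:5]/C1CC1>>CO[C@@:4]12O[C@@H:6]([CH:2]=[CH:8]1)[C@@H:5](C1CC1)[N:3]2C`. The propyl member keeps the same furan, and its imine is `CCC/[CH:5]=[N:3]/C`. What sits on the reacting atoms? In the furan, C4 carries the methoxy group and C6 carries a hydrogen, and both of them are bonded to the ring oxygen. In the imine, N3 carries a methyl group, and C5 carries a hydrogen and the group that varies. Which bonds must change? Two bonds form, C6-C5 and C4-N3, and C5-N3 drops to a single bond. Follow the new ring round and you count six atoms in the product: C4, C8, C2, C6, C5 and N3. The one change between the two reactions therefore sits directly on C5, an atom that gains a bond.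

What would you expect from that alone? The forecaster reasoned that a propyl chain would do nothing special to the imine double bond. The forecaster thought that the bent bonds of a cyclopropyl group would interact with that double bond in the reactant. That interaction should stabilize the flat imine and should leave it a slightly poorer acceptor. The forecaster expected this stabilization to be lost as C5 turns tetrahedral on the way to the transition state. The forecaster expected the propyl member to have the lower barrier, and it guessed a definite size for the gap.

Here the level is ωB97M-V/def2-TZVP//B3LYP-D3(BJ)/def2-SVP in the gas phase, energies are told in electronic energy and a barrier is measured from the separated molecules, save where something else is named. On the direction of the change, the blind forecast that the propyl member would have the lower barrier holds: the barrier in electronic energy above the separated molecules at ωB97M-V/def2-TZVP//B3LYP-D3(BJ)/def2-SVP in the gas phase for the cyclopropyl member, 27.9 kcal/mol, is higher than that for the propyl member, 26.7 kcal/mol. The blind forecast of 1.2 kcal/mol for the gap by which the propyl member would lie below the other, both barriers taken in electronic energy above the separated molecules at ωB97M-V/def2-TZVP//B3LYP-D3(BJ)/def2-SVP in the gas phase, came out exactly right, which counts as a hit. From one member to the other, the barrier in electronic energy above the separated molecules at ωB97M-V/def2-TZVP//B3LYP-D3(BJ)/def2-SVP in the gas phase of the propyl member lies 1.2 kcal/mol below that of the cyclopropyl member.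

Now open up each transition state. The bond orders are of Wiberg's kind, in the IAO basis, at B3LYP-D3(BJ)/def2-SVP. The new bond on C5 is C6-C5, and its partner is C4-N3. Take them one at a time, and then ask how evenly they change: the two members are about the same in the mean share of their change in bond order that the two forming bonds have made, the share of its change in bond order that C6-C5 has made, the share of its change in bond order that C4-N3 has made and the synchronicity, all at the transition state. Which of the two new bonds has come further? At the transition state of the propyl member, C6-C5 is further along than C4-N3. And where on the path does the saddle point lie? The transition state is central in both members.

Where does the step end? The reaction energy in electronic energy between the separate, relaxed molecules of the two sides at ωB97M-V/def2-TZVP//B3LYP-D3(BJ)/def2-SVP in the gas phase for the cyclopropyl member, -6.9 kcal/mol, and that for the propyl member, -7.2 kcal/mol, are about the same. Finally, how do the two barriers stand at the geometry's own level? The barrier in electronic energy above the separated molecules at B3LYP-D3(BJ)/def2-SVP in the gas phase for the propyl member, 24.3 kcal/mol, is lower than that for the cyclopropyl member, 25.4 kcal/mol.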